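`C[C:6](=O)[OH:7].N/[N:1]=[CH:3]/N`

Bonds to sort out here are C6-N1, O7-C3, C6-O7 and C3-N1, all in `C[C:6](=O)[OH:7].N/[N:1]=[CH:3]/N>>C[C:6](=O)[N:1](N)[C@H:3](N)[OH:7]`. What changes in this step is this: a carbon-nitrogen bond forms, a carbon-oxygen bond forms, a carbon-oxygen bond breaks and a carbon-nitrogen double bond becomes a single bond; the class of this step holds steps that start from two molecules, taken from a public data set and computed anew, that share one pattern of such changes with it. The sorting looks at the changing bonds and at which of them share an atom, at nothing beyond in the molecules; the members hold up to 10 non-hydrogen atoms.

One molecule is acetic acid: C6 is its carboxyl carbon, bearing a methyl group and a doubly bonded oxygen, and O7 is its hydroxyl oxygen. The other molecule is an open chain: C3 bears one hydrogen and an amino group and is double bonded to N1, and N1 bears a second amino group. C6-N1 forms between the carboxyl carbon and the nitrogen of the double bond. O7-C3 forms between the hydroxyl oxygen and the carbon of the double bond. C6-O7 breaks, which moves the hydroxyl oxygen from the acid carbon to C3, and C3-N1 drops to a single bond. At the saddle point the reacting atoms C6, N1, C3 and O7 form a ring of four atoms. The two molecules end as one product, new at two atoms: N1 now bears an acetyl group beside its amino group, and C3, a stereocentre as drawn, now bears a hydroxyl group beside its amino group and hydrogen.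

Geometries from B3LYP-D3(BJ)/def2-SVP; on them electronic energies in the gas phase, barriers from the separated molecules. From B3LYP/def2-SVP to B3LYP-D3(BJ)/def2-SVP this step's barrier goes from 41.2 kcal/mol to 35.2 kcal/mol: by -6.0 kcal/mol. Among the 70 steps of its class computed alike the median move is -5.7 kcal/mol; between -7.2 kcal/mol and -4.4 kcal/mol lie eight of ten: this step lies inside that span. Take the barrier at B3LYP/def2-SVP of a next step computed alike and add the median of its class; the barrier at B3LYP-D3(BJ)/def2-SVP should lie within 1.5 kcal/mol of that: in the class itself that held for eight of ten or more of the steps. This step's own barriers, 41.2 kcal/mol at B3LYP/def2-SVP and 35.2 kcal/mol at B3LYP-D3(BJ)/def2-SVP, differ by 6.0 kcal/mol; with the median added the sum reads 35.5 kcal/mol and misses by 0.3 kcal/mol: within the allowance. The 70 steps counted include this step.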